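`COC(=O)c1ccc([C:8](=[O:9])/[CH:1]=[C:7](/C)[O:3][CH:5]=O)cc1`

C8 carries the benzene ring and is a ketone carbon, with O9 as its carbonyl oxygen. Para to C8, the same ring bears a methyl ester group, and no bond of that group changes in this reaction. Next to C8 stands C1, a vinyl carbon with one hydrogen, double-bonded to C7. C7 carries a methyl group and O3. O3 is bonded in turn to C5, a formyl carbon that has one hydrogen and its own doubly bonded oxygen.

Read as a whole, the reactant `COC(=O)c1ccc([C:8](=[O:9])/[CH:1]=[C:7](/C)[O:3][CH:5]=O)cc1` is the enol form of an aryl methyl diketone. The enol oxygen stands at the end that bears the methyl group, and a formyl group caps it, which makes the molecule a formate ester. At the other end of the three-carbon chain C8-C1-C7, the aryl ketone stands free, and its oxygen O9 is the atom that receives the formyl group.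

The whole change is written out here: `COC(=O)c1ccc([C:8](=[O:9])/[CH:1]=[C:7](/C)[O:3][CH:5]=O)cc1>>COC(=O)c1ccc(/[C:8]([O:9][CH:5]=O)=[CH:1]/[C:7](C)=[O:3])cc1`. The formyl carbon C5 moves from one oxygen to the other: O9-C5 forms and O3-C5 breaks. In the same step, C8-C1 rises to a double bond and C7-O3 rises to a double bond, while O9-C8 drops to a single bond and C1-C7 drops to a single bond.

The product `COC(=O)c1ccc(/[C:8](=[CH:1]/[C:7](C)=[O:3])[O:9][CH:5]=O)cc1` is an isomer of the reactant and is again a formate ester of an enol, now on the other oxygen. C8 holds the benzene ring, with its methyl ester group still para to C8, and the formate oxygen O9. C1 still holds its one hydrogen. C7 holds the methyl group and O3 as a plain ketone, which makes it an acetyl group on C1.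

35 reactions that we have computed ourselves make up a card of this reaction's class: each, as drawn, a 1,5-shift of an acyl group between the two oxygens of an enol ester of a 1,3-dicarbonyl compound, each with a path that joins its two ends; all of them start from an enol formate, acetate or other ester formed at the acetyl group of a 1,3-diketone, or an enol acetate formed at the formyl group of a 3-oxoaldehyde, and have 14 to 23 non-hydrogen atoms in all; this reaction, of which the same holds, is not among them. The level is ωB97M-V/def2-TZVP//B3LYP-D3(BJ)/def2-SVP in the gas phase, the energies are electronic, and a barrier counts from the minimum at the reactant end of the path. The card's barriers have a median of 14.5 kcal/mol, which is the card's estimate for this reaction; eight of ten lie between 12.4 kcal/mol and 16.6 kcal/mol. The card's test on itself: each member is left out in turn and given the median of the others; the mean absolute error is 1.1 kcal/mol, and 77% of the estimates lie within two kcal/mol. Calculated, this reaction's barrier is 11.7 kcal/mol. This barrier lies under the lower end of the span in which eight of ten of the card's barriers lie. The estimate is 2.8 kcal/mol too high; this miss is larger than the card's mean error, 1.1 kcal/mol. At the saddle point, for O9-C5 the card's middle eight tenths run from 1.67 Å to 1.78 Å; the median of all, 1.75 Å, is the estimate; the calculated length, 1.67 Å, lies 0.08 Å from it; for O3-C5 the card's middle eight tenths run from 1.68 Å to 1.80 Å; the median of all, 1.76 Å, is the estimate; the calculated length, 1.68 Å, lies 0.08 Å from it. As judged by how far its bonds have changed, the saddle point is central.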